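`Cl/[CH:5]=[CH:3]\[CH:8]=[CH2:6].CNC(=O)[CH:9]=[CH2:4]`

Two bonds have to be made. C6-C4 forms, and C5-C9 forms. I note that no bond breaks outright.

I go through the pieces. The diene is `Cl/[CH:5]=[CH:3]\[CH:8]=[CH2:6]`. Its chain runs C5, C3, C8, C6, and C5 carries the chlorine. The alkene is `CNC(=O)[CH:9]=[CH2:4]`. C9 bears the methylamide group, and C4 is the plain methylene end. So the chlorine-bearing carbon joins the amide-bearing carbon, and the two methylene ends join each other.

Now the bonds inside the partners. C6-C8 drops to a single bond. C3-C5 drops to a single bond. C4-C9 drops to a single bond. C8-C3 rises to a double bond. The result is `CNC(=O)[C@H:9]1[C@H:5](Cl)[CH:3]=[CH:8][CH2:6][CH2:4]1`, a cyclohexene with chlorine and amide on neighbouring carbons.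

At the saddle point the reacting atoms form a ring of six atoms. The diene is s-cis there, and the approach is endo.

I need a convention for the energies. Here the level is B3LYP-D3(BJ)/def2-SVP in the gas phase and the energies are given in electronic energy, unless something else is named; a barrier is counted from the separated molecules. The saddle point and the minima on both sides were optimised at that level. Every other level is a single point on those structures.

What is open? How does the barrier differ when the level is changed? Which way does each shift go, and by how much?

I take the shifts in order of the names, beginning with the plain variant. Set against B3LYP-D3(BJ)/def2-SVP, B3LYP/6-31G(d)//B3LYP-D3(BJ)/def2-SVP raises the barrier, counted from the separated molecules, by 11.6 kcal/mol, both in electronic energy in the gas phase.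

Next I keep the functional and the correction and change the basis set. Set against B3LYP-D3(BJ)/def2-SVP, B3LYP-D3(BJ)/def2-TZVP//B3LYP-D3(BJ)/def2-SVP raises the barrier, counted from the separated molecules, by 4.6 kcal/mol, both in electronic energy in the gas phase.

Then the other functional with the original basis set. Set against B3LYP-D3(BJ)/def2-SVP, PBE0-D3(BJ)/def2-SVP//B3LYP-D3(BJ)/def2-SVP lowers the barrier, counted from the separated molecules, by 1.6 kcal/mol, both in electronic energy in the gas phase.

Now the barriers themselves, in one line for this saddle point: keeping the structures of the saddle point and of the minima on both sides as B3LYP-D3(BJ)/def2-SVP gave them, the barrier in electronic energy above the separated molecules in the gas phase is 15.3 kcal/mol at B3LYP-D3(BJ)/def2-SVP, 26.9 kcal/mol at B3LYP/6-31G(d), 19.9 kcal/mol at B3LYP-D3(BJ)/def2-TZVP and 13.7 kcal/mol at PBE0-D3(BJ)/def2-SVP.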